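The drawing `CO[C@@]1(C)C[C@@H:2]2[CH:9]=[N:1][C@@:3]1(C)[N:7]=[N:8]2>>CO[C@@]1(C)C[CH:2]=[CH:9][N:1]=[C:3]1C.[N:8]#[N:7]` puts a methyl group on C3 and a single hydrogen on C2, the two bridgehead atoms of the reactant. The step drawn here, read from left to right, is a retro-Diels-Alder loss of dinitrogen from the bicyclic adduct of an azine and an alkene. Next to C3 stands a ring carbon bearing a methoxy group and a methyl group. Next to C2 stands a methylene carbon, and this carbon is bonded to the one bearing the methoxy group, which gives one of the three two-atom bridges between C2 and C3. Another bridge is the azo unit of N7 and N8, joined to C3 through N7 and to C2 through N8. The remaining bridge consists of C9 and N1, with C9 bonded to C2, N1 bonded to C3, and a double bond between C9 and N1. Two molecules stand on the product side. One is dinitrogen, made up of N7 and N8 alone. The other is a six-membered ring with N1 as its one nitrogen atom. C3-N7 and C2-N8 break, and no new connection between atoms appears. N7-N8 rises to a triple bond. C3-N1 rises to a double bond, as does C2-C9, while C9-N1 drops to a single bond. All energies are electronic energies in the gas phase; one set of geometries, optimised at B3LYP-D3(BJ)/def2-SVP, serves both levels; reaction energies are differences between the separate, relaxed molecules of the two sides. This step's reaction energy is -37.9 kcal/mol at M06-2X/def2-TZVP and -35.6 kcal/mol at ωB97M-V/def2-TZVP: a shift of +2.3 kcal/mol. Among the 538 steps counted for this class, shifts run from +1.8 kcal/mol to +2.5 kcal/mol in eight cases of ten, with a median of +2.1 kcal/mol; among those counted, this step lies inside that span. As to a further step of the class, add 2.1 kcal/mol to the value at M06-2X/def2-TZVP, and the result estimates its reaction energy at ωB97M-V/def2-TZVP, usually to within 0.4 kcal/mol (how far the span above reaches from its median); what the margin covers is the shift's spread among the counted steps, not the error of either level. This step by the rule: -37.9 kcal/mol plus 2.1 kcal/mol comes to -35.8 kcal/mol; the calculation at ωB97M-V/def2-TZVP has -35.6 kcal/mol, 0.2 kcal/mol away, inside the margin.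

How often such an estimate holds was counted on some computed cases of the class; for further cases it may hold less often.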